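Student: How high is the barrier in this step, and how far have the new bonds come at its top: `C/[N+:2]([CH2-:4])=[CH:3]\[C:7](C)=O.c1cncc([C:6]#[CH:5])c1>>C[N:2]1[CH2:4][C:6](c2cccnc2)=[CH:5][C@H:3]1[C:7](C)=O`?

Tutor: The forecaster reasoned from the structures alone that the acetyl group on C3 should draw electron density out of the dipole and leave C3 the less nucleophilic end, a ranking that is probably mistaken, since such an enolate-like carbon is usually the more nucleophilic end. Before we follow that thought any further, let us read the drawing slowly, one molecule at a time.

The step drawn here, read from left to right, is a 1,3-dipolar cycloaddition of an azomethine ylide to an alkyne. Partner A is `[CH2-:4]/[N+:2](C)=[CH:3]/[C:7](C)=O`, which bears N2, C3, C4 and C7, and partner B is `[CH:5]#[C:6]c1cccnc1`, which bears C5 and C6. In partner A, N2 carries a methyl group and is joined to both C3 and C4. C4 is a methylene end, and C3 bears the acetyl group, whose carbonyl carbon is C7. In partner B, C5 is the terminal carbon of the triple bond, and C6 carries the pyridyl ring. The two bonds that form are C3-C5 and C4-C6. The product is `CC(=O)[C@@H]1C=C(c2cccnc2)CN1C`, and you can count a five-membered ring in it.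

Now back to the forecast, since it gives us something to test. In the forecaster's view, C4 should carry most of the negative charge and the largest orbital amplitude, but this is probably mistaken too, since the charge and the HOMO likely lie more on C3 and the acetyl oxygen. The forecaster mistakenly judged that the pyridyl ring should make C6 the more electrophilic carbon of the alkyne, whereas a ring acting as an acceptor gives that role to the far carbon, C5. The forecaster's pairing of ends was expected to make C4-C6 the shorter forming bond at the transition state, with C3-C5 expected to be the longer one. It guessed a distance for each of the two. On the height of the climb, the forecaster reasoned that an alkyne should be a poorer partner than an alkene. It argued that a stabilized ylide should still react well with a mildly activated alkyne, since the dipole should be electron-rich and the ends well matched. The forecaster concluded that these two thoughts should fix a figure for the barrier. The forecaster expected an early transition state, since both distances should remain well above their final values and neither molecule should be much distorted.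

Now we leave the drawings and turn to the calculation, taking one question at a time. The level is ωB97M-V/def2-TZVP//B3LYP-D3(BJ)/def2-SVP in the gas phase, the energies are given in enthalpy and a barrier is counted from the separated molecules, unless something else is named. The path runs in one stage, and the transition state on it is the one with the acetyl carbonyl group s-cis to the reacting N2-C3 double bond. Along the path C3-C5 and C4-C6 change together.

You asked about the height, so let us begin there. The calculation arrives at a barrier of 5.1 kcal/mol at ωB97M-V/def2-TZVP//B3LYP-D3(BJ)/def2-SVP in the gas phase, in enthalpy, above the separated molecules. The blind forecast of 10.5 kcal/mol for the barrier in enthalpy above the separated molecules at ωB97M-V/def2-TZVP//B3LYP-D3(BJ)/def2-SVP in the gas phase turned out 5.4 kcal/mol too high. For the step as a whole, the calculation reports a -72.5 kcal/mol reaction energy at ωB97M-V/def2-TZVP//B3LYP-D3(BJ)/def2-SVP in the gas phase, in enthalpy, between the separate, relaxed molecules of the two sides.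

What does it cost to reshape each molecule for the saddle point? The electronic distortion energy of partner A at B3LYP-D3(BJ)/def2-SVP in the gas phase, 8.2 kcal/mol, and that of partner B, 8.8 kcal/mol, are about the same. Set against that cost stands an electronic interaction energy of -15.4 kcal/mol between the two distorted partners at the transition state at B3LYP-D3(BJ)/def2-SVP in the gas phase.

Next, look at the frontier orbitals of the two molecules. Partner A has the HOMO of partner A at -5.2 eV at B3LYP-D3(BJ)/def2-SVP and the LUMO of partner A at -1.5 eV at B3LYP-D3(BJ)/def2-SVP. Partner B has the HOMO of partner B at -6.9 eV at B3LYP-D3(BJ)/def2-SVP and the LUMO of partner B at -1.5 eV at B3LYP-D3(BJ)/def2-SVP. The gap from the HOMO of partner A to the LUMO of partner B at B3LYP-D3(BJ)/def2-SVP, 3.8 eV, is smaller than the gap from the HOMO of partner B to the LUMO of partner A at B3LYP-D3(BJ)/def2-SVP, 5.4 eV.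

Now for the geometry of the top itself, one new bond at a time. Start with a C3-C5 distance of 2.31 Å at the transition state. The forecast of 2.45 Å for C3-C5 turned out 0.14 Å too long, which counts as a hit. The other new bond comes in with a C4-C6 distance of 2.40 Å. The forecast of 2.25 Å for C4-C6 turned out 0.15 Å too short, which counts as a hit. But the guess that C4-C6 would be the shorter forming bond did not hold: C3-C5 is the shorter one. For comparison, the path ends with a C3-C5 distance of 1.51 Å at the product end of the path and a C4-C6 distance of 1.51 Å.

That leaves your second question: how far have the bonds come? Charges are IAO charges and bond orders are Wiberg bond orders in the IAO basis, at B3LYP-D3(BJ)/def2-SVP. The optimised saddle point has a bond order of 0.28 for C3-C5 at the transition state and a bond order of 0.23 for C4-C6. Around the forming bonds, the same structure has a bond order of 2.51 for C5-C6, a bond order of 1.13 for C3-C7 and a bond order of 1.42 for C4-N2. Measured along the whole path, C3-C5 stands at 28% of its change in bond order, and C4-C6 stands at 23% of its change in bond order. The two forming bonds have made 25% of their change in bond order on average. The blind forecast that the transition state would be early holds: the transition state is early.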